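Read from the labels, `CCOC(=O)[C:1]1=[CH:3][S:2][C@@H:5]1C>>CCOC(=O)/[C:1]([CH:3]=[S:2])=[CH:5]\C` asks for one bond to break, S2-C5, and for no new bond to form. The reactant is a four-membered ring that carries an ester group and a methyl group. The ester group stands on C1, the methyl group on C5. The product is an open chain with the same two groups. Comparing the two drawings, C3-C1 drops to a single bond, S2-C3 rises to a double bond and C1-C5 rises to a double bond. As drawn, from left to right, this step is a four-electron ring opening of a 2H-thiete.

The saddle point of this step and the minima on both sides were optimised at B3LYP-D3(BJ)/def2-SVP, and each other level named here is a single point on those geometries. What is open can be put as questions. How high is the barrier to opening this ring, and by how much does the number differ from level to level? On which side of zero does the reaction energy lie at each level?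

Here the level is B3LYP-D3(BJ)/def2-SVP in the gas phase, energies are told in electronic energy and a barrier is measured from the reactant at its lowest located minimum, save where something else is named. For the opening of the ring, the calculation gives a barrier of 20.2 kcal/mol at B3LYP-D3(BJ)/def2-SVP in the gas phase, in electronic energy, above the reactant at its lowest located minimum. The first single point returns a barrier of 20.2 kcal/mol at B3LYP/6-31G(d)//B3LYP-D3(BJ)/def2-SVP in the gas phase, in electronic energy, above the reactant at its lowest located minimum. The second returns a barrier of 20.4 kcal/mol at B3LYP/def2-SVP//B3LYP-D3(BJ)/def2-SVP in the gas phase, in electronic energy, above the reactant at its lowest located minimum. A third level yields a barrier of 25.5 kcal/mol at M06-2X/6-311+G(d,p)//B3LYP-D3(BJ)/def2-SVP in the gas phase, in electronic energy, above the reactant at its lowest located minimum. The fourth single point yields a barrier of 26.8 kcal/mol at ωB97X-D/def2-TZVP//B3LYP-D3(BJ)/def2-SVP in the gas phase, in electronic energy, above the reactant at its lowest located minimum.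

Now the open chain against the ring. On the geometry's own level, the computed value is a reaction energy of -2.7 kcal/mol at B3LYP-D3(BJ)/def2-SVP in the gas phase, in electronic energy, between the reactant and the product, each at its lowest located minimum. The first single point returns a reaction energy of -2.9 kcal/mol at B3LYP/6-31G(d)//B3LYP-D3(BJ)/def2-SVP in the gas phase, in electronic energy, between the reactant and the product, each at its lowest located minimum. The second returns a reaction energy of -2.8 kcal/mol at B3LYP/def2-SVP//B3LYP-D3(BJ)/def2-SVP in the gas phase, in electronic energy, between the reactant and the product, each at its lowest located minimum. The third yields a reaction energy of 0.8 kcal/mol at M06-2X/6-311+G(d,p)//B3LYP-D3(BJ)/def2-SVP in the gas phase, in electronic energy, between the reactant and the product, each at its lowest located minimum. The fourth yields a reaction energy of 3.0 kcal/mol at ωB97X-D/def2-TZVP//B3LYP-D3(BJ)/def2-SVP in the gas phase, in electronic energy, between the reactant and the product, each at its lowest located minimum.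

There remains the distance of each single point from the level of the geometry, taken for the barrier and in the same sequence. Beginning with the first single point, from B3LYP-D3(BJ)/def2-SVP to B3LYP/6-31G(d)//B3LYP-D3(BJ)/def2-SVP the barrier, counted from the reactant at its lowest located minimum, moves by 0.0 kcal/mol: the two values count as about the same; both barriers are in electronic energy in the gas phase. For the second, from B3LYP-D3(BJ)/def2-SVP to B3LYP/def2-SVP//B3LYP-D3(BJ)/def2-SVP the barrier, counted from the reactant at its lowest located minimum, moves by 0.2 kcal/mol: the two values count as about the same; both barriers are in electronic energy in the gas phase. Passing to the third, from B3LYP-D3(BJ)/def2-SVP to M06-2X/6-311+G(d,p)//B3LYP-D3(BJ)/def2-SVP the barrier, counted from the reactant at its lowest located minimum, rises by 5.3 kcal/mol; both barriers are in electronic energy in the gas phase. And for the fourth, from B3LYP-D3(BJ)/def2-SVP to ωB97X-D/def2-TZVP//B3LYP-D3(BJ)/def2-SVP the barrier, counted from the reactant at its lowest located minimum, rises by 6.6 kcal/mol; both barriers are in electronic energy in the gas phase.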